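Which bonds have to be made and which broken in `COC/[C:8]([CH-:6][N+:5]#[C:4]C)=[N:7]\C>>COC[c:8]1[cH:6][n:5][c:4](C)[n:7]1C`? The step drawn here, read from left to right, is a ring closure of a C-imidoyl nitrile ylide to an imidazole. You need one new bond, C4-N7, and none has to break outright. The remaining changes are changes of drawn order. C4-N5 goes from a triple bond to a double bond, C8-N7 drops to a single bond, and C6-C8 rises to a double bond.

What are you looking at on the left? You have an open chain with two formal charges. Who carries them? N5 carries the plus and C6 the minus. N5 stands between the two carbons C4 and C6, triple-bonded to the one and single-bonded to the other. C6 has one hydrogen and is bonded to C8, and C8 holds N7 by its double bond.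

And on the right? You have a neutral molecule, and its ring has five members.

What sits at the reacting atoms? C4 bears a methyl group, and N7 bears a methyl group as well, so the new bond joins two atoms that each carry a substituent. The neighbouring C8 carries a methoxymethyl group.

The geometries come from B3LYP-D3(BJ)/def2-SVP and stay the same at both levels; by reaction energy is meant the difference between the reactant and the product, each at its lowest located minimum; the energies are electronic, in the gas phase. This step's reaction energy is -64.7 kcal/mol at B3LYP-D3(BJ)/def2-SVP and -70.8 kcal/mol at ωB97M-V/def2-TZVP, a shift of -6.1 kcal/mol. Among the 43 steps counted for this class, the shift has a median of -6.6 kcal/mol, eight of ten from -7.4 kcal/mol to -6.0 kcal/mol; among those counted, this step lies inside that span. With a further step of this class in hand, the estimate of the reaction energy at ωB97M-V/def2-TZVP is the value at B3LYP-D3(BJ)/def2-SVP less 6.6 kcal/mol, with a margin of 0.8 kcal/mol, that span's farthest reach from its median; what the margin covers is the shift's spread among the counted steps, not the error of either level. For this step the rule yields -64.7 kcal/mol less 6.6 kcal/mol, that is -71.3 kcal/mol; the calculation at ωB97M-V/def2-TZVP has -70.8 kcal/mol, a gap of 0.5 kcal/mol, inside the margin.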